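Bonds to make and break, by their labels, come straight off the drawn reaction: `C#[C:2][C:6](=O)[N:8]=[C:7]=N>>[H]/N=[C:7](/[C:2]#C)[N:8]=[C:6]=O`. In this step a carbon-carbon bond forms, a carbon-carbon bond breaks, a carbon-nitrogen single bond becomes a double bond and a carbon-nitrogen double bond becomes a single bond; the steps of its class, steps that start from one molecule, taken from two public data sets and computed anew, all share this pattern of bonds between the same elements. In the steps of one class the same bonds change and the same ones share an atom; the members have at most 10 non-hydrogen atoms.

The starting molecule is an open chain, an acyl carbodiimide. C2 is an alkyne carbon: its triple bond runs to the terminal carbon, which carries one hydrogen, and its single bond runs to C6. C6 is the carbonyl carbon, double-bonded to its oxygen and singly bonded to N8. N8 bears no hydrogen and is double-bonded to C7. C7 is the central carbon of the carbodiimide unit, with a second double bond to a terminal nitrogen that carries one hydrogen.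

C7-C2 forms and C6-C2 breaks. C6-N8 rises to a double bond and N8-C7 drops to a single bond. At the saddle point C2, C6, N8 and C7 form a ring of four atoms. The product is an isocyanate: C6 now bears the oxygen and N8, each through a double bond, and C7 bears the alkynyl group, N8 and the imine nitrogen with its hydrogen.

In this class one molecule passes through the saddle point; its barriers here are measured from the minimum at the reactant end of the path, at B3LYP-D3(BJ)/def2-SVP, gas phase, on that level's own geometries and harmonic frequencies. The zero-point energy is the vibrational energy left at absolute zero; the saddle point's share less the starting point's is added to the electronic barrier. This step's barrier goes from 51.0 kcal/mol in electronic energy to 49.4 kcal/mol with zero-point energy: by -1.6 kcal/mol. 139 steps counted for the class: a median correction of -2.6 kcal/mol, four in five between -3.7 kcal/mol and -1.7 kcal/mol; this step's correction lies over that range. The rule to carry over: electronic barrier less 2.6 kcal/mol gives the barrier with zero-point energy, within 1.1 kcal/mol for at least four in five counted steps. For this step the median correction gives 48.4 kcal/mol, the computed barrier 49.4 kcal/mol: a gap of 1.0 kcal/mol, inside the margin; the margin is the longer of that range's two sides from the median, so a step beyond the end nearer the median can still lie inside it.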